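Two bonds have to be made in `C[C:7]#[N+:5][C-:9](C)C.C[C:8](C)=[N:3]CC#N>>C[C:7]1=[N:5][C:9](C)(C)[N:3](CC#N)[C:8]1(C)C`: C7-C8 and C9-N3. Nothing drawn has to be broken outright. C8-N3 drops to a single bond.

Read the left-hand molecule along its chain. C7 carries a methyl group and has a triple bond to N5, which bears the formal plus charge. N5 is joined to C9, which bears two methyl groups and the formal minus charge. The right-hand molecule is an imine: C8 bears two methyl groups and has a double bond to N3, and N3 bears a methylene group with the cyano group on it. So C7 and C9 are the two carbons that take up new partners, C7 with C8 and C9 with N3. C7-C8 joins two carbons, and C9-N3 joins a carbon to a nitrogen.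

The product as drawn holds a five-membered ring. In it, C7 keeps its methyl group and has a double bond to N5, and the cyano group is unchanged. C8 ends up bonded to C7, N3 and two methyl carbons, and C9 to N5, N3 and two methyl carbons, so neither carries a hydrogen. N3 ends up with three carbon neighbours: C8, C9 and the methylene carbon.

The step drawn here, read from left to right, is a 1,3-dipolar cycloaddition of a nitrile ylide to an imine.

I want two things from this step: how high the climb is and where its top lies. For what comes next, unless something else is named, an energy here is an electronic energy at B3LYP-D3(BJ)/def2-SVP in the gas phase and a barrier is counted from the complex of the two partners. By bond order is meant the Wiberg bond order in the IAO basis.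

What are the distances C7-C8 and C9-N3 at a point on the rise to the transition state? At 24% of the stretch of the path in which the bonds change, the electronic energy at B3LYP-D3(BJ)/def2-SVP in the gas phase is 6.3 kcal/mol above the complex of the two partners, with C7-C8 at 2.39 Å (bond order 0.17), C9-N3 at 2.81 Å (0.07).

Where does the transition state lie? 41% of the stretch of the path in which the bonds change lies before the transition state.

How high does it stand? The calculation finds a 7.6 kcal/mol barrier at B3LYP-D3(BJ)/def2-SVP in the gas phase, in electronic energy, above the complex of the two partners. Beside it stands an 8.1 kcal/mol barrier at ωB97M-V/def2-TZVP//B3LYP-D3(BJ)/def2-SVP in the gas phase, in electronic energy, above the complex of the two partners.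

How far have the two forming bonds come at the transition state? At the transition state the two forming bonds stand, on average, at 26% of their change in bond order; under 40% counts as early and over 60% as late, so it is early; the per cent of the stretch measures something else, the place on the way. Along the path the bonds change in one stage.

Where do C7-C8 and C9-N3 stand once the transition state is passed? At 98% of the stretch of the path in which the bonds change, the electronic energy at B3LYP-D3(BJ)/def2-SVP in the gas phase is 33.3 kcal/mol below the complex of the two partners, with C7-C8 at 1.55 Å (bond order 0.94), C9-N3 at 1.72 Å (0.84). The point at 98% of that stretch is not the path's end: its energy stands 18.6 kcal/mol above the minimum at the product end of the path. The step as computed carries a -51.9 kcal/mol reaction energy at B3LYP-D3(BJ)/def2-SVP in the gas phase, in electronic energy, between the minima at the two ends of the path. For steps of this kind the more reliable ωB97M-V/def2-TZVP puts the reaction energy about 7 kcal/mol lower than B3LYP-D3(BJ)/def2-SVP does, which would make it about -59 kcal/mol for this step.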